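`C[SiH:5](C)[CH2:1][C:2](C1CCC1)=[O:8]>>C[SiH:5](C)[O:8][C:2](C1CCC1)=[CH2:1]`

`C[SiH:5](C)[CH2:1][CH:2]=[O:8]>>C[SiH:5](C)[O:8][CH:2]=[CH2:1]`

The pair shown is made of two reactions of a single class: from left to right as drawn, a 1,3-shift of a silyl group from carbon to oxygen each time.

The single change between the two structures is the group on C2: a cyclobutyl ring in the cyclobutyl member, a hydrogen atom in the hydrogen member. On the left-hand side of each reaction stands a carbonyl compound, a ketone in the cyclobutyl member and an aldehyde in the hydrogen member, with a dimethylsilyl group, Si5 its silicon, on the methylene carbon C1 next to the carbonyl carbon C2. On the right-hand side stands a silyl enol ether, with that silyl group on the oxygen O8 and C1 as a methylene end. The right-hand side has the Si5-O8 bond, which the left-hand side lacks, and the Si5-C1 bond is gone. C2-O8 drops to a single bond and C1-C2 rises to a double bond. The changed group stands on C2 on both sides, so it is bonded directly to an atom whose bonds change. Between the group and Si5 stand C2 and C1 on the left-hand side, C2 and O8 on the right-hand side.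

For both members the reaction energy is taken between the reactant and the product, each at its lowest located minimum, right-hand side less left-hand side; only the medium changes; the reaction energies stay electronic and at B3LYP-D3(BJ)/def2-SVP; reaction energies are ranked with their signs, the more negative being the lower, and not ranked at 1.0 kcal/mol or less apart; reactants and products keep their gas-phase structures, and the solvent model is applied to these in a single-point calculation. In the gas phase, -7.6 kcal/mol is computed as the reaction energy of the cyclobutyl member, -9.5 kcal/mol as that of the hydrogen member: a difference of 1.9 kcal/mol, and the hydrogen member lies lower. Taken in a conductor-like polarizable continuum model of toluene, the reaction energy is -6.4 kcal/mol in the cyclobutyl member's case and -8.5 kcal/mol in the hydrogen member's; the difference comes to 2.1 kcal/mol, and the lower value belongs to the hydrogen member. The difference, the hydrogen member's reaction energy less the cyclobutyl member's, is what a formal exchange would cost or give: the hydrogen member's reaction forwards together with the cyclobutyl member's backwards. The step from the gas phase to the conductor-like model of toluene changes the reaction energy of the cyclobutyl member by +1.2 kcal/mol and that of the hydrogen member by +1.0 kcal/mol; with its sign, the difference is -1.9 kcal/mol before and -2.1 kcal/mol after the change, 0.2 kcal/mol apart. For 196 pairs from 185 reactions of the class, the median sizes are 1.0 kcal/mol for the shift of a reaction energy and 0.2 kcal/mol for the change of a difference; in eight pairs out of ten the change stays at 0.4 kcal/mol or less; of 145 pairs with a lower member in the gas phase, that member is still the lower in the conductor-like model of toluene in 143, the other one in none, and the call is too close in 2; this pair was itself counted. Looking ahead to the next pair of this class, carry the difference in the gas phase over unchanged; eight times out of ten the difference in the conductor-like model of toluene lies within 0.4 kcal/mol of that; of the 145 ranked pairs the ranking survives in 143; one reaction energy alone shifts by 1.0 kcal/mol in the median, at least double the 0.2 kcal/mol of a difference; the counts compare one setting with the other and give no verdict on the continuum model. Held against that rule, this pair's difference changes by 0.2 kcal/mol, within the rule's 0.4 kcal/mol; the hydrogen member stays the lower member, in the gas phase and in the conductor-like model of toluene.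

How often such an estimate holds was counted on some computed cases of the class; for further cases it may hold less often.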